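How high is the barrier when `O=C=CBr` adds to `CCOCC=O`, and how far does that number differ from one level of theory to another?

Let us begin with the drawings. In `O=[C:7]=[CH:9]Br`, C7 carries the doubly bonded oxygen, and C9 carries a bromine and a hydrogen. In `CCOC[CH:3]=[O:6]`, C3 is the aldehyde carbon: it holds O6, a hydrogen and a methylene group, and that methylene group bears the ethoxy group. The product `CCOC[C@@H:3]1[C@H:9](Br)[C:7](=O)[O:6]1` is a four-membered ring of C3, C9, C7 and O6, with the bromine on C9, the ethoxymethyl chain on C3, and a doubly bonded oxygen on C7. So C9-C3 forms, C7-O6 forms, and both C9-C7 and C3-O6 drop to a single bond, all in the same step.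

The saddle point and the minima on both sides were optimised at B3LYP-D3(BJ)/def2-SVP, and every other level you meet here is a single point on those geometries. That leaves three questions for us. What barrier does each level give? What does each give for the step as a whole? And how large is each shift against the geometry's own level?

Unless something else is named, an energy here is an electronic energy at B3LYP-D3(BJ)/def2-SVP in the gas phase, and a barrier is counted from the separated molecules. In the calculation, the barrier in electronic energy above the separated molecules in the gas phase, always with the saddle point and the minima on both sides as optimised at B3LYP-D3(BJ)/def2-SVP, comes to 15.7 kcal/mol at B3LYP-D3(BJ)/def2-SVP, 20.2 kcal/mol at B3LYP/6-31G(d), 22.1 kcal/mol at B3LYP/def2-SVP, 22.9 kcal/mol at M06-2X/def2-TZVP, 21.7 kcal/mol at ωB97M-V/def2-TZVP and 23.4 kcal/mol at ωB97X-D/def2-TZVP.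

Now the step as a whole. The calculation has, on the optimised structures themselves, a reaction energy in electronic energy between the separate, relaxed molecules of the two sides at B3LYP-D3(BJ)/def2-SVP in the gas phase that comes to -36.8 kcal/mol. The next two single points give a reaction energy in electronic energy between the separate, relaxed molecules of the two sides at B3LYP/6-31G(d)//B3LYP-D3(BJ)/def2-SVP in the gas phase that comes to -31.5 kcal/mol and a reaction energy in electronic energy between the separate, relaxed molecules of the two sides at B3LYP/def2-SVP//B3LYP-D3(BJ)/def2-SVP in the gas phase that comes to -30.3 kcal/mol. The last three give a reaction energy in electronic energy between the separate, relaxed molecules of the two sides at M06-2X/def2-TZVP//B3LYP-D3(BJ)/def2-SVP in the gas phase that comes to -35.5 kcal/mol, a reaction energy in electronic energy between the separate, relaxed molecules of the two sides at ωB97M-V/def2-TZVP//B3LYP-D3(BJ)/def2-SVP in the gas phase that comes to -36.6 kcal/mol and a reaction energy in electronic energy between the separate, relaxed molecules of the two sides at ωB97X-D/def2-TZVP//B3LYP-D3(BJ)/def2-SVP in the gas phase that comes to -35.3 kcal/mol.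

Now the shifts, taken in the same order as the barriers. For the first single point, going from B3LYP-D3(BJ)/def2-SVP to B3LYP/6-31G(d)//B3LYP-D3(BJ)/def2-SVP, in electronic energy in the gas phase, raises the barrier, counted from the separated molecules, by 4.6 kcal/mol. For the second, going from B3LYP-D3(BJ)/def2-SVP to B3LYP/def2-SVP//B3LYP-D3(BJ)/def2-SVP, in electronic energy in the gas phase, raises the barrier, counted from the separated molecules, by 6.5 kcal/mol. For the third, going from B3LYP-D3(BJ)/def2-SVP to M06-2X/def2-TZVP//B3LYP-D3(BJ)/def2-SVP, in electronic energy in the gas phase, raises the barrier, counted from the separated molecules, by 7.2 kcal/mol. For the fourth, going from B3LYP-D3(BJ)/def2-SVP to ωB97M-V/def2-TZVP//B3LYP-D3(BJ)/def2-SVP, in electronic energy in the gas phase, raises the barrier, counted from the separated molecules, by 6.1 kcal/mol. And for the fifth, going from B3LYP-D3(BJ)/def2-SVP to ωB97X-D/def2-TZVP//B3LYP-D3(BJ)/def2-SVP, in electronic energy in the gas phase, raises the barrier, counted from the separated molecules, by 7.7 kcal/mol.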